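The forecaster could see the two drawn structures, the list of bonds that change, and the setting of the calculation; it could see no energy, no distance and no bond order. The reactant is `c1cc[cH:2][n:3]c1`, a six-membered ring with one nitrogen, N3, and a hydrogen, H2, on the neighbouring carbon C2. The product is `C1=C[CH-][NH:3][C+:2]=C1`, in which the former H2 stands on N3 and C2 carries no hydrogen. C2-H2 breaks and N3-H2 forms, and the three reacting atoms make up a ring of three at the transition state. No ring bond is made or lost in the drawing.

The forecaster reasoned that the hydrogen would bridge C2 and N3 while the ring stayed intact. It reasoned that the cost should be large, because a strong bond from carbon to hydrogen in a stable ring would have to be given up across a short bond and at an acute angle. The forecaster judged that the product would lie high above the reactant. The forecaster inferred that the transition state would therefore stand on the product side. For the geometry, the forecaster expected two partial bonds of like length, and it expected the distance from nitrogen to hydrogen to be the shorter of the two. The barrier was expected to exceed the energy difference between the two ends of the path.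

Geometry comes before energy. H2 starts out with a C2-H2 distance of 1.10 Å at the reactant end of the path and ends with an N3-H2 distance of 1.02 Å at the product end of the path. Between these ends the calculation gives lengths of 1.18 Å for N3-H2 and 1.36 Å for C2-H2 at the transition state. A word on terms is needed for what follows: by bond order is meant the Wiberg bond order in the IAO basis, by charge the IAO charge, at B3LYP-D3(BJ)/def2-SVP. On that measure the calculation finds N3-H2 with a bond order of 0.46 at the transition state and C2-H2 with a bond order of 0.39. For the pair, the two forming and breaking bonds have made 55% of their change in bond order on average, and the calculation gives a synchronicity of 0.93 at the transition state. As for the course of the shift, the path has a single stage. The charges describe the migrating atom: the calculation gives H2 with a charge of 0.14 e at the reactant end of the path and then H2 with a charge of 0.34 e at the transition state.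

For the energies a convention has to be fixed: unless something else is named, an energy here is an electronic energy at ωB97M-V/def2-TZVP on geometries from B3LYP-D3(BJ)/def2-SVP in the gas phase, and a barrier is counted from the minimum at the reactant end of the path. The calculation gives a reaction energy of 42.9 kcal/mol in electronic energy between the minima at the two ends of the path at ωB97M-V/def2-TZVP//B3LYP-D3(BJ)/def2-SVP in the gas phase. The climb to the saddle point comes out as an 87.8 kcal/mol barrier in electronic energy above the minimum at the reactant end of the path at ωB97M-V/def2-TZVP//B3LYP-D3(BJ)/def2-SVP in the gas phase.

The guesses can now be taken one at a time. On the forming bond, the blind forecast of 1.27 Å for N3-H2 at the transition state came out 0.09 Å too long, which counts as a hit. On the breaking bond, the forecast of 1.33 Å for C2-H2 came out 0.03 Å too short, which counts as a hit. On where the saddle point stands along the path, the blind forecast that the transition state would be late does not hold: the transition state is central. On the height of the climb, the blind forecast of 77.0 kcal/mol for the barrier in electronic energy above the minimum at the reactant end of the path at ωB97M-V/def2-TZVP//B3LYP-D3(BJ)/def2-SVP in the gas phase came out 10.8 kcal/mol too low.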